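The five-membered ring of `CC(=O)[C:10]1=[C:8](C(F)(F)F)[O:4][C:3](=[O:5])[C:6]1=[O:1]` consists of C3, O4, C8, C10 and C6. C8 carries the trifluoromethyl group, C10 carries the acetyl group, and C8 and C10 share the ring double bond. C3 and C6 are the two carbonyl carbons, with O5 on C3 and O1 on C6, and O4 links C3 to C8. The partner in this pair, `CC[C:10]1=[C:8](C(F)(F)F)[O:4][C:3](=[O:5])[C:6]1=[O:1]`, has an ethyl group on C10 and is the same at every other position.

The acetyl member's step is drawn as `CC(=O)[C:10]1=[C:8](C(F)(F)F)[O:4][C:3](=[O:5])[C:6]1=[O:1]>>CC(=O)[C:10]([C:8](C(F)(F)F)=[O:4])=[C:6]=[O:1].[C-:3]#[O+:5]`. O4-C3 and C3-C6 break, and C3 departs with O5 as carbon monoxide. C3-O5 rises to a triple bond, O4-C8 rises to a double bond, C10-C8 drops to a single bond and C6-C10 rises to a double bond. This leaves a ketone at C8 and a ketene at C6. The ethyl member has the same list of bond changes. The varied group stays bonded to C10, a reacting atom, and ends up directly on the ketene.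

The forecaster reasoned that the ethyl group would offer no conjugation and would do little for the new ketene. The forecaster expected the acetyl group to conjugate directly with the ketene and with the carbonyl at C8 in the transition state and the product. It reasoned that the transition state would resemble the product enough for that conjugation to lower it. The forecaster argued that the acetyl group would gain some stabilisation in the reactant too, and that this part of the gain would already be spent. The forecaster concluded that the acetyl member would react more easily than the ethyl member.

Unless something else is named, an energy here is an electronic energy at ωB97M-V/def2-TZVP on geometries from B3LYP-D3(BJ)/def2-SVP in the gas phase, and a barrier is counted from the minimum at the reactant end of the path. The blind forecast that the acetyl member would have the lower barrier holds: the barrier in electronic energy above the minimum at the reactant end of the path at ωB97M-V/def2-TZVP//B3LYP-D3(BJ)/def2-SVP in the gas phase for the acetyl member, 24.7 kcal/mol, is lower than that for the ethyl member, 28.6 kcal/mol. In the calculation, the barrier in electronic energy above the minimum at the reactant end of the path at ωB97M-V/def2-TZVP//B3LYP-D3(BJ)/def2-SVP in the gas phase of the acetyl member lies 3.9 kcal/mol below that of the ethyl member. On the size of that gap, the blind forecast of 2.0 kcal/mol for the gap by which the acetyl member would lie below the other, both barriers taken in electronic energy above the minimum at the reactant end of the path at ωB97M-V/def2-TZVP//B3LYP-D3(BJ)/def2-SVP in the gas phase, came out 1.9 kcal/mol too small, which counts as a hit.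

What do the two saddle points look like? By bond order is meant the Wiberg bond order in the IAO basis, by charge the IAO charge, at B3LYP-D3(BJ)/def2-SVP. The two breaking bonds both end at C3. At the transition state of the acetyl member, O4-C3 is further along than C3-C6, and at the transition state of the ethyl member, O4-C3 is further along than C3-C6. Along the path as a whole, the transition state is late in both members. For the reacting carbons and the progress of the bonds, the two members are about the same in the mean share of their change in bond order that the two breaking bonds have made, the charge on C3, the charge on C6 and the synchronicity, all at the transition state.

O4 is the atom that leaves C3 and ends on C8 as a carbonyl oxygen. At this atom, the charge on O4 at the transition state of the acetyl member, -0.36 e, is more positive than that at the transition state of the ethyl member, -0.39 e.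

The other end of the path holds carbon monoxide and the ketene. There the calculation finds that the reaction energy in electronic energy between the minima at the two ends of the path at ωB97M-V/def2-TZVP//B3LYP-D3(BJ)/def2-SVP in the gas phase for the acetyl member, 6.7 kcal/mol, is lower than that for the ethyl member, 11.7 kcal/mol.

The calculation also gives the acetyl member a 25.4 kcal/mol barrier in electronic energy above the minimum at the reactant end of the path at B3LYP-D3(BJ)/def2-SVP in the gas phase for the acetyl member. The ethyl member comes to a 28.4 kcal/mol barrier in electronic energy above the minimum at the reactant end of the path at B3LYP-D3(BJ)/def2-SVP in the gas phase for the ethyl member.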